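In the reaction `C[NH:2][C:4](=O)[O:1][CH:9]=O>>C[NH:2][CH:9]=O.O=[C:4]=[O:1]`, a methyl group and a hydrogen sit on N2, and N2 is joined to C4, which carries a carbonyl oxygen. O1 bridges C4 and C9, and C9 carries a hydrogen and a carbonyl oxygen of its own. The steps classed with this one are steps that start from one molecule, taken from two public data sets and computed anew; they share one pattern of bonds with it: a carbon-nitrogen bond forms, a carbon-nitrogen bond breaks, a carbon-oxygen bond breaks and a carbon-oxygen single bond becomes a double bond. The class takes in which changing bonds share an atom and leaves out all else in a structure; in size the members go up to 10 non-hydrogen atoms.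

What is the starting molecule? It is a mixed anhydride, with a methylcarbamoyl group on one side of O1 and a formyl group on the other. Neither C4 nor C9 bears a carbon group, and the methyl group on N2 is the one alkyl substituent in the molecule. No atom on either side of the arrow carries a formal charge.

Which bonds change? N2-C9 forms and C4-N2 breaks, and N2 has changed its carbon partner. C9-O1 breaks, leaving O1 on C4 alone, and C4-O1 rises to a double bond. At the saddle point, the reacting atoms N2, C4, O1 and C9 form a ring of four atoms.

What comes out? The products are an amide and carbon dioxide: C9 now bears N2 in place of O1, and C4 bears two double-bonded oxygens, O1 among them.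

Geometries from B3LYP-D3(BJ)/def2-SVP; on them electronic energies in the gas phase, barriers from the minimum at the reactant end of the path. The barrier of this step: 35.6 kcal/mol at B3LYP/def2-SVP; 34.4 kcal/mol at B3LYP-D3(BJ)/def2-SVP; the move, -1.2 kcal/mol. Eight of ten of the 128 steps of its class computed alike show a move between -2.0 kcal/mol and -0.4 kcal/mol, with a median of -0.9 kcal/mol: this step lies inside that span. Here the allowance outweighs the class's median move, -0.9 kcal/mol; for a next step computed alike expect the barrier at B3LYP-D3(BJ)/def2-SVP within 1.1 kcal/mol of its barrier at B3LYP/def2-SVP plus the class's median: it held in eight of ten or more of these steps. If nothing is added, this step's barrier at B3LYP/def2-SVP is 1.2 kcal/mol off the one at B3LYP-D3(BJ)/def2-SVP; the class's median added gives a sum of 34.7 kcal/mol, 0.3 kcal/mol away: within the allowance. This step is one of the 128 steps counted.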